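Let us read the reactant off the board as drawn: `[H]/N=[C:3](/N)[N+:7](=[C:2](C)C)[CH-:1]C`. N7 carries a formal positive charge and has three carbon neighbours. One is C1, which carries the formal negative charge, a hydrogen and a methyl group. One is C2, drawn with a double bond to N7 and bearing two methyl groups. The third is C3, the carbon of the amidine unit, which holds an amino group and an imino group. In the product, `[H]/N=[C:3](/N)[CH:1](C)[N:7]=[C:2](C)C`, both formal charges are gone, and the amidine carbon sits on C1.

Which bonds have to change? C1-C3 forms and C3-N7 breaks. C1, C3 and N7 are the reacting atoms, so the transition state holds a ring of three atoms.

What would one expect from the structures alone? The forecaster reasoned that the nitrogen groups on C3 should let the amidine unit keep part of its bonding density spread out between N7 and C1, which should make the stretching of the old bond cheap. The forecaster pictured a triangle in which the breaking bond would be stretched well beyond a normal single bond, while the forming bond would still be long. It reasoned that the breaking bond should have given up much of its order while the forming one would hold only a small share of its own, so the breaking bond was expected to be further along. On the barrier, the forecaster thought that a shift forced through a three-centre geometry should be costly even when the removal of the charge separation should release a lot of energy.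

Now we put the saddle point next to the reactant and the product. For its geometry the calculation gives 1.93 Å for C1-C3 and 1.52 Å for C3-N7 at the transition state. On the forming bond: the forecast of 2.15 Å for C1-C3 came out 0.22 Å too long. On the breaking bond: the forecast of 1.95 Å for C3-N7 came out 0.43 Å too long.

How far has each bond changed in this picture? A word on definitions: the charges are IAO charges and the bond orders are of Wiberg's kind, in the IAO basis, at B3LYP-D3(BJ)/def2-SVP on the data set's geometries. The calculation gives C1-C3 with a bond order of 0.41 at the transition state and C3-N7 with a bond order of 0.76. In shares of the change, C1-C3 stands at 44% of its change in bond order, and C3-N7 stands at 16% of its change in bond order. On the comparison of the two: the blind forecast that C3-N7 would be further along than C1-C3 at the transition state does not hold: at the transition state, C1-C3 is further along than C3-N7. For the pair as a whole, on average the two forming and breaking bonds stand at 30% of their change in bond order at the transition state, and the saddle point is early.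

What do the other two bonds at N7 look like there? The calculation gives C1-N7 with a bond order of 1.07 at the transition state and C2-N7 with a bond order of 1.46.

Where does the charge sit in the triangle? The calculation finds a charge of -0.14 e on C1, a charge of 0.34 e on C3 and a charge of -0.12 e on N7.

Only now do we ask how high the climb is, and for that we need a convention: energies are given in electronic energy at B3LYP-D3/TZVP in the gas phase, unless something else is named, and a barrier is counted from the reactant as the data set optimised it on its own. The RGD1 data set gives the energies, at B3LYP-D3/TZVP; ours, on the set's geometries, are the bond orders and charges, at B3LYP-D3(BJ)/def2-SVP; the set assigned the saddle point to this reaction with a trained classifier, and it reports no path followed from it at a DFT level. For the forward direction the calculation gives a barrier of 27.0 kcal/mol in electronic energy at B3LYP-D3/TZVP in the gas phase (above the reactant as the data set optimised it on its own). On that height: the blind forecast of 27.0 kcal/mol for the barrier in electronic energy at B3LYP-D3/TZVP in the gas phase (above the reactant as the data set optimised it on its own) came out exactly right, which counts as a hit. For the two sides set against each other, the calculation gives a reaction energy of -44.1 kcal/mol in electronic energy at B3LYP-D3/TZVP in the gas phase (between the molecules of the two sides, each as the data set optimised it on its own). For the way back, the calculation gives a reverse barrier of 71.1 kcal/mol in electronic energy at B3LYP-D3/TZVP in the gas phase (above the product as the data set optimised it on its own).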